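Let us start at the reactant end of the path and put the reaction on the board as drawn: `[N-:1]=[N+:5]=[O:8].CN(C)C(=O)[C:7](C)=[CH2:3]>>CN(C)C(=O)[C@:7]1(C)[O:8][N:5]=[N:1][CH2:3]1`.

The step drawn here, read from left to right, is a 1,3-dipolar cycloaddition of nitrous oxide to an alkene.

We read the left side first. The three-atom chain runs N1, N5, O8, with N5 in the centre; N5 carries the positive formal charge and N1 the negative one. In the alkene, C7 bears a methyl group and the dimethylamide group, C3 is a methylene end, and C7-C3 is the double bond.

Now the right side. The product drawn there holds a five-membered ring. Going round it we meet C7, O8, N5, N1, C3 and then C7 again. C7 keeps its methyl group and its dimethylamide group, and it is now a stereocentre as drawn.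

Two bonds form, O8-C7 and N1-C3. C7-C3 drops to a single bond, and O8-N5 drops to a single bond as well. N1-N5 is drawn double on both sides. What stays open is how the energy and these bonds run between the two ends, and we take that one point at a time.

Two conventions go on the board. What follows is electronic energy at B3LYP-D3(BJ)/def2-SVP in the gas phase, with each barrier counted from the complex of the two partners, wherever nothing else is named. Bond orders are Wiberg bond orders in the IAO basis.

The atoms to watch are O8 and C7 on one side of the board, and N1 and C3 on the other. At 27% of the stretch of the path in which the bonds change, the electronic energy at B3LYP-D3(BJ)/def2-SVP in the gas phase is 28.0 kcal/mol above the complex of the two partners, with O8-C7 at 2.30 Å (bond order 0.15), N1-C3 at 2.11 Å (0.26).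

Where does the transition state lie on this stretch? 44% of the stretch of the path in which the bonds change lies before the transition state. And read from the bond orders of the two forming bonds, where does it lie? The two forming bonds have made 41% of their change in bond order at the transition state, on average: by that measure (under 40% early, over 60% late) it is central; where it lies on the way, in per cent of the stretch, is another measure.

How high is it? The climb comes out as a 31.7 kcal/mol barrier in electronic energy above the complex of the two partners at B3LYP-D3(BJ)/def2-SVP in the gas phase. Beside that number stands a 35.8 kcal/mol barrier in electronic energy above the complex of the two partners at ωB97M-V/def2-TZVP//B3LYP-D3(BJ)/def2-SVP in the gas phase.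

The path runs in one stage. At the transition state the reacting atoms form a ring of five atoms, and the arrangement is s-cis: the carbonyl group on C7 has its oxygen on the same side of its bond to C7 as the double bond C7-C3.

Now we come back to O8-C7 and N1-C3. At 77% of the stretch of the path in which the bonds change, the electronic energy at B3LYP-D3(BJ)/def2-SVP in the gas phase is 20.5 kcal/mol above the complex of the two partners, with O8-C7 at 1.85 Å (bond order 0.62), N1-C3 at 1.56 Å (0.89).

At 77% of that stretch the path is not yet at its end: the energy there lies 24.3 kcal/mol above the minimum at the product end of the path. For the step as drawn, the calculation finds a -3.8 kcal/mol reaction energy in electronic energy between the minima at the two ends of the path at B3LYP-D3(BJ)/def2-SVP in the gas phase.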